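`C[Se@@:5](=[O:6])[CH2:3][CH2:9]c1ncco1`

H9-O6 has to form, and H9-C9 and C3-Se5 have to break, in `C[Se@@:5](=[O:6])[CH2:3][CH2:9]c1ncco1>>C[Se:5][OH:6].c1coc([CH:9]=[CH2:3])n1`. I read the left side now. Se5 carries a methyl group, O6 and C3. C3 is a methylene group joined to C9, and C9 carries the oxazole ring and H9. On the right, the former H9 sits on O6 in `C[Se:5][OH:6]`, and C9 and C3 are the two alkene carbons of `[CH2:3]=[CH:9]c1ncco1`. So C9-C3 rises to a double bond and Se5-O6 drops to a single bond. As drawn, from left to right, this step is a selenoxide syn elimination. The reacting atoms H9, O6, Se5, C3 and C9 form a ring of five atoms at the transition state.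

Now my questions. How high is this saddle point? How many numbers can I quote for one and the same saddle point? I fix my convention: the level is ωB97M-V/def2-TZVP//B3LYP-D3(BJ)/def2-SVP in the gas phase and the energies are given in electronic energy, unless something else is named; a barrier is counted from the reactant at its lowest located minimum.

I start with the bare electronic energy. The calculation gives a barrier of 21.7 kcal/mol in electronic energy above the reactant at its lowest located minimum at ωB97M-V/def2-TZVP//B3LYP-D3(BJ)/def2-SVP in the gas phase. The next kind of energy carries the zero-point term, and there I find a barrier of 18.3 kcal/mol in electronic energy with zero-point energy above the reactant at its lowest located minimum at ωB97M-V/def2-TZVP//B3LYP-D3(BJ)/def2-SVP in the gas phase. As a shift, going from electronic energy to electronic energy with zero-point energy at B3LYP-D3(BJ)/def2-SVP in the gas phase lowers the barrier, counted from the reactant at its lowest located minimum, by 3.4 kcal/mol.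

I move on to enthalpy. The enthalpy of activation is the difference in enthalpy between the transition state and the reactant. With this kind of energy I reach a barrier of 18.1 kcal/mol in enthalpy above the reactant at its lowest located minimum at ωB97M-V/def2-TZVP//B3LYP-D3(BJ)/def2-SVP in the gas phase. As a shift, going from electronic energy to enthalpy at B3LYP-D3(BJ)/def2-SVP in the gas phase lowers the barrier, counted from the reactant at its lowest located minimum, by 3.6 kcal/mol.

Then comes free energy, and the harmonic treatment gives a barrier of 18.5 kcal/mol in free energy (harmonic, 1 atm) above the reactant at its lowest located minimum at ωB97M-V/def2-TZVP//B3LYP-D3(BJ)/def2-SVP in the gas phase. I change the treatment of the low modes, and I write a barrier of 18.3 kcal/mol in free energy (low modes after Grimme, 1 atm) above the reactant at its lowest located minimum at ωB97M-V/def2-TZVP//B3LYP-D3(BJ)/def2-SVP in the gas phase.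

The standard state is the last thing I change. With harmonic modes I have a barrier of 18.5 kcal/mol in free energy (harmonic, 1 M) above the reactant at its lowest located minimum at ωB97M-V/def2-TZVP//B3LYP-D3(BJ)/def2-SVP in the gas phase. With the low modes after Grimme I have a barrier of 18.3 kcal/mol in free energy (low modes after Grimme, 1 M) above the reactant at its lowest located minimum at ωB97M-V/def2-TZVP//B3LYP-D3(BJ)/def2-SVP in the gas phase.

Where does the step lead? The step shows a -2.3 kcal/mol reaction energy in electronic energy between the minima at the two ends of the path at ωB97M-V/def2-TZVP//B3LYP-D3(BJ)/def2-SVP in the gas phase. The same step has a -6.8 kcal/mol reaction energy in electronic energy between the minima at the two ends of the path at B3LYP-D3(BJ)/def2-SVP in the gas phase.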